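How far along its path does the saddle point lie when this reactant gives up carbon dioxide, and does this step go with the others of its class?

Start at the reactant end of the path, where every bond still stands as drawn: the reactant is `O=[c:2]1[o:3][n:1][c:8]([CH2:9]c2ccoc2)[o:6]1`. The whole step, with the reacting atoms labelled, is `O=[c:2]1[o:3][n:1][c:8]([CH2:9]c2ccoc2)[o:6]1>>O=[C:2]=[O:3].c1cc([CH2:9][N:1]=[C:8]=[O:6])co1`. As drawn, from left to right, this step is a loss of carbon dioxide from a dioxazolone to an isocyanate (the Lossen type).

Let us go through the reactant slowly. It holds two five-membered rings, joined through a methylene group. One is a furan ring, and none of its bonds stands among the bonds that change. The other is the dioxazolone ring, and all the action lies there and on the methylene carbon beside it.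

Walk round that ring by its labels: C2 is bonded to O3, O3 to N1, N1 to C8, C8 to O6, and O6 back to C2. C2 also carries a doubly bonded oxygen outside the ring, and its three neighbours are all oxygen atoms. C8 has a double bond to N1, a single bond to O6, and a single bond to the methylene carbon C9. N1 carries no substituent of its own; its two neighbours are O3 and C8. C9 bears two hydrogens and the furan ring, attached at a furan carbon that is not itself bonded to the furan oxygen.

Now look at the other end. One product is `O=[C:2]=[O:3]`, carbon dioxide, built from C2, O3 and the doubly bonded oxygen on C2. The other is `[O:6]=[C:8]=[N:1][CH2:9]c1ccoc1`, where C9, N1, C8 and O6 form a chain and the furan ring still hangs on C9.

Comparing the atoms gives the list of changes. N1-O3 breaks and C2-O6 breaks, and these two cuts open the ring and release the carbon dioxide unit. C9-C8 breaks and C9-N1 forms, so the methylene carbon, with its furan ring, passes from C8 to N1. C8-O6 rises to a double bond, and O3-C2 rises to a double bond. All six changes belong to the same step, with one saddle point between the two ends.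

How far have the four forming and breaking bonds come at that saddle point, and where does that place this step among its like?

At B3LYP-D3(BJ)/def2-SVP in the gas phase: electronic energies, counted from the minimum at the reactant end of the path; a bond's progress is the share made of its change in Wiberg bond order between the path's two ends. 36.5 kcal/mol up to the saddle point, -43.6 kcal/mol from end to end of the path. The saddle point has C9-N1 at 2.23 Å (bond order 0.12), C9-C8 at 1.58 Å (bond order 0.81), N1-O3 at 1.93 Å (bond order 0.35) and C2-O6 at 2.15 Å (bond order 0.19). On the mean the four forming and breaking bonds have come 44% of their way at the saddle point; the 255 steps of its class computed alike show a median of 45%, eight of ten between 44% and 46%: this step lies at the lower edge of that span, within a point of its end. These steps split at their median reaction energy, -46.1 kcal/mol: the more downhill half has its saddle points at a median of 45%, the other half at 45%: within a point of each other: in this class the two halves do not part; this step is of the less downhill half. Three classes, computed alike and ordered by their median reaction energies, each with that median and, behind it, the median of how far the bonds have come at its saddle points: this step's own class, 255 steps: -46.1 kcal/mol, 45%; 132 steps of the kind a Chapman rearrangement: -18.7 kcal/mol, 46%; 92 steps of the kind a loss of dihydrogen from a cyclohexa-1,4-diene to an arene: -2.5 kcal/mol, 48%. In this step's class the bonds have come within one point of the class's median in eight of ten or more of the steps: so much to allow for on a next step of the class.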